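`CC(=O)c1ccc([C:6]2=[CH:5][C@@H:7]3O[C@H:1]2[CH:4]=[CH:3]3)cc1>>CC(=O)c1ccc([C:6]#[CH:5])cc1.o1[cH:7][cH:3][cH:4][cH:1]1`

`F[C:6]1=[CH:5][C@H:7]2O[C@@H:1]1[CH:4]=[CH:3]2>>F[C:6]#[CH:5].o1[cH:7][cH:3][cH:4][cH:1]1`

The pair shown is made of two reactions of a single class: from left to right as drawn, a retro-Diels-Alder loss of an alkyne from a 7-oxanorbornadiene to a furan each time.

One swap between the two structures: the group on C6 is 4-acetylphenyl in the 4-acetylphenyl member and a fluorine atom in the fluoro member. Everything else in these notes applies to both members. Left-hand side: one bicyclic molecule, a six-membered carbon ring of C1, C6, C5, C7, C3 and C4, with an oxygen bridging C1 and C7. Right-hand side: two molecules. One is the furan, a five-membered ring of that oxygen with C7, C3, C4 and C1. The other is the alkyne, made of C6 and C5 with the group still on C6. Gone on the right: C7-C5 and C1-C6, both of which break. No bond joins two atoms that were unbonded on the left. C6-C5, drawn double on the left, rises to a triple bond. C3-C4 drops to a single bond. C7-C3 rises to a double bond, and C4-C1 rises to a double bond. On both sides the changed group stands on C6, an atom whose bonds change. In the fluoro member, fluorine is bonded directly to it. In the 4-acetylphenyl member, a phenyl ring carbon is bonded to it, and the acetyl group sits para on that ring, away from every atom whose bonds change.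

Reactants and products keep the structures optimised at B3LYP-D3(BJ)/def2-SVP, where their harmonic frequencies are computed as well; neither the level nor the medium changes: each number is a reaction energy at B3LYP-D3(BJ)/def2-SVP in the gas phase; a difference of 1.0 kcal/mol or less is too close to call; above that, the lower reaction energy is the more negative or less positive one; either member's reaction energy is a difference between the separate, relaxed molecules of the two sides: right-hand side less left-hand side; free energy is meant at 298.15 K, with each molecule as an ideal gas at 1 atm; one molecule ends as two in both reactions: translation and rotation are gained at the cost of vibration, a gain of entropy that the free energy counts and the electronic energy does not.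

For the reaction energy in electronic energy the calculation returns 12.6 kcal/mol for the 4-acetylphenyl member and 23.4 kcal/mol for the fluoro member: the 4-acetylphenyl member is lower in reaction energy by 10.8 kcal/mol.

In free energy the 4-acetylphenyl member shows a reaction energy of -3.7 kcal/mol, the fluoro member one of 8.7 kcal/mol, so that the 4-acetylphenyl member lies 12.4 kcal/mol lower.

Run the fluoro member's reaction forwards and the 4-acetylphenyl member's backwards, on paper: the energy of that exchange is the fluoro member's reaction energy less the 4-acetylphenyl member's.

On going from electronic energy to free energy the reaction energy of the 4-acetylphenyl member shifts by -16.3 kcal/mol, the one of the fluoro member by -14.7 kcal/mol: the difference goes from +10.8 kcal/mol to +12.4 kcal/mol, a change of 1.6 kcal/mol.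

From 157 reactions of this class 202 pairs were formed and counted: a reaction energy shifts by 15.3 kcal/mol in the median, a difference by 0.3 kcal/mol (sizes only); eight in ten differences change by 1.3 kcal/mol at most; for the 108 pairs that can be ranked in electronic energy, the ranking in free energy is the same in 94, reversed in none and too close to call in 14; this pair was itself counted.

Looking ahead to the next pair of this class, take the difference as it stands in electronic energy and use that value in free energy: eight pairs out of ten stay within 1.3 kcal/mol; the ranking is kept in 94 of 108 ranked pairs; one reaction energy alone shifts by 15.3 kcal/mol in the median, at least double the 0.3 kcal/mol of a difference; the accuracy of the harmonic treatment is not what these counts test.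

For this pair the rule is off by 1.6 kcal/mol, a miss outside the 1.3 kcal/mol that covers eight pairs in ten; the ranking is the same both times: the 4-acetylphenyl member lies lower in electronic energy and in free energy.

How often such an estimate holds was counted on some computed cases of the class; for further cases it may hold less often.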